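`COC(=O)[C:3]1=[C:1](c2ccco2)[CH2:5][S:6](=O)(=O)[CH2:2]1`

The ester group sits on C3 and the furan ring on C1, and these two carbons share the ring double bond. The methylene carbon C2 stands next to C3, and the methylene carbon C5 stands next to C1. Both methylene carbons hold S6, the sulfur of the five-membered sulfone ring. The step as drawn is `COC(=O)[C:3]1=[C:1](c2ccco2)[CH2:5][S:6](=O)(=O)[CH2:2]1>>COC(=O)[C:3]([C:1](c1ccco1)=[CH2:5])=[CH2:2].O=[S:6]=O`.

The step drawn here, read from left to right, is a cheletropic loss of sulfur dioxide from a 3-sulfolene to a diene.

Which bonds change? C5-S6 and C2-S6 break. C1-C3 drops to a single bond, while C5-C1 and C3-C2 rise to double bonds.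

What should that cost? The forecaster reasoned that both groups would act mostly through the double bond being redistributed. It reasoned, mistakenly, that partial radical or anion character on C2 and C5 would stay off these groups; in fact such character can spread through the ring double bond from C2 to the furan and from C5 to the ester. On the forecaster's premise, the barrier should stay close to that of an unsubstituted sulfolene. The forecaster expected both groups to remain conjugated in the product, and it judged their net effect on the reaction energy to be small. It reasoned that two strong carbon-sulfur bonds would be traded for a diene pi system and extra bond order in the departing sulfur dioxide. That trade should not fully compensate, and the step should be uphill in electronic energy.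

How high is the barrier, then? The level is ωB97M-V/def2-TZVP//B3LYP-D3(BJ)/def2-SVP in the gas phase and the energies are given in electronic energy, unless something else is named; a barrier is counted from the reactant at its lowest located minimum. The calculation gives a barrier of 37.5 kcal/mol in electronic energy above the reactant at its lowest located minimum at ωB97M-V/def2-TZVP//B3LYP-D3(BJ)/def2-SVP in the gas phase. The blind forecast of 32.0 kcal/mol for the barrier in electronic energy above the reactant at its lowest located minimum at ωB97M-V/def2-TZVP//B3LYP-D3(BJ)/def2-SVP in the gas phase lies 5.5 kcal/mol under the calculated value.

Does that figure depend on the kind of energy? Zero-point energy is the vibrational energy that a molecule keeps even at absolute zero. With that term in place, the saddle point has a barrier of 35.3 kcal/mol in electronic energy with zero-point energy above the reactant at its lowest located minimum at ωB97M-V/def2-TZVP//B3LYP-D3(BJ)/def2-SVP in the gas phase. Enthalpy brings a barrier of 35.7 kcal/mol in enthalpy above the reactant at its lowest located minimum at ωB97M-V/def2-TZVP//B3LYP-D3(BJ)/def2-SVP in the gas phase. The harmonic free energy gives a barrier of 34.5 kcal/mol in free energy (harmonic, 1 atm) above the reactant at its lowest located minimum at ωB97M-V/def2-TZVP//B3LYP-D3(BJ)/def2-SVP in the gas phase. Another treatment of the low modes brings a barrier of 34.9 kcal/mol in free energy (low modes after Grimme, 1 atm) above the reactant at its lowest located minimum at ωB97M-V/def2-TZVP//B3LYP-D3(BJ)/def2-SVP in the gas phase. The other standard state gives a barrier of 34.5 kcal/mol in free energy (harmonic, 1 M) above the reactant at its lowest located minimum at ωB97M-V/def2-TZVP//B3LYP-D3(BJ)/def2-SVP in the gas phase, and with the low modes treated as before it gives a barrier of 34.9 kcal/mol in free energy (low modes after Grimme, 1 M) above the reactant at its lowest located minimum at ωB97M-V/def2-TZVP//B3LYP-D3(BJ)/def2-SVP in the gas phase.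

Does the level of theory matter on the same geometries? With the saddle point and the minima on both sides kept as optimised at B3LYP-D3(BJ)/def2-SVP, the barrier in electronic energy above the reactant at its lowest located minimum in the gas phase comes to 25.5 kcal/mol at B3LYP-D3(BJ)/def2-SVP, 34.9 kcal/mol at M06-2X/6-31G(d), 33.1 kcal/mol at PBE0-D3(BJ)/def2-SVP and 37.5 kcal/mol at ωB97M-V/def2-TZVP. Set against B3LYP-D3(BJ)/def2-SVP, M06-2X/6-31G(d)//B3LYP-D3(BJ)/def2-SVP raises the barrier, counted from the reactant at its lowest located minimum, by 9.4 kcal/mol, both in electronic energy in the gas phase. Set against B3LYP-D3(BJ)/def2-SVP, PBE0-D3(BJ)/def2-SVP//B3LYP-D3(BJ)/def2-SVP raises the barrier, counted from the reactant at its lowest located minimum, by 7.6 kcal/mol, both in electronic energy in the gas phase.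

What does a continuum around the molecule do? Going from the gas phase to a conductor-like polarizable continuum model of acetonitrile at B3LYP-D3(BJ)/def2-SVP, in electronic energy, lowers the barrier, counted from the reactant at its lowest located minimum, by 1.1 kcal/mol. Then, going from the gas phase to a conductor-like polarizable continuum model of toluene at B3LYP-D3(BJ)/def2-SVP, in electronic energy, moves the barrier, counted from the reactant at its lowest located minimum, by 0.5 kcal/mol, which counts as about the same. Finally, going from the gas phase to the SMD (solvation model based on density) continuum model of toluene at B3LYP-D3(BJ)/def2-SVP, in electronic energy, moves the barrier, counted from the reactant at its lowest located minimum, by 0.3 kcal/mol, which counts as about the same.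

Where does the step lead? The path ends on a 13.6 kcal/mol reaction energy in electronic energy between the minima at the two ends of the path at ωB97M-V/def2-TZVP//B3LYP-D3(BJ)/def2-SVP in the gas phase. The calculation also has a 1.1 kcal/mol reaction energy in electronic energy between the minima at the two ends of the path at B3LYP-D3(BJ)/def2-SVP in the gas phase. Separation brings a 19.6 kcal/mol reaction energy in electronic energy between the separate, relaxed molecules of the two sides at ωB97M-V/def2-TZVP//B3LYP-D3(BJ)/def2-SVP in the gas phase. The blind forecast of 14.0 kcal/mol for the reaction energy in electronic energy between the separate, relaxed molecules of the two sides at ωB97M-V/def2-TZVP//B3LYP-D3(BJ)/def2-SVP in the gas phase lies 5.6 kcal/mol under the calculated value.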